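`Clc1ccc([N:3]=[N+:9]=[N-:6])cc1.CO[CH:4]=[CH2:2]>>CO[C@H:4]1[N:3](c2ccc(Cl)cc2)[N:9]=[N:6][CH2:2]1`

`Clc1ccc([N:3]=[N+:9]=[N-:6])cc1.O=C[CH:4]=[CH2:2]>>O=C[C@@H:4]1[N:3](c2ccc(Cl)cc2)[N:9]=[N:6][CH2:2]1`

One class holds both reactions shown: taken from left to right as drawn, either one is a 1,3-dipolar cycloaddition of an azide to an alkene.

Both reactions have the same azide on the left-hand side: a benzene ring with chlorine para to the azide chain, in which N3 is bonded to the ring, N9 is the middle atom and N6 is the end atom. Its partner on that side is an alkene with the double bond C4-C2, in which C2 is a methylene end and C4 bears the varied group. The right-hand side of each reaction is one molecule, which contains a ring of five atoms: N3, N9, N6, C2 and C4. That ring holds two bonds absent from the left-hand side, as N3-C4 forms and N6-C2 forms. N3-N9 drops to a single bond, and C4-C2 drops to a single bond. No atoms part company in either reaction, and the formal charges on N9 and N6 are gone from the right-hand side. The one group that is changed stands on C4: a methoxy group in the methoxy member, a formyl group in the formyl member. On the left-hand side, this group sits on an atom of the double bond. On the right-hand side, it sits on the same atom, a ring carbon bonded to both N3 and C2.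

What is compared throughout is the reaction energy at B3LYP-D3(BJ)/def2-SVP in the gas phase; two reaction energies within 1.0 kcal/mol of each other are too close to call; otherwise the more negative one is named as the lower; the same structures, optimised at B3LYP-D3(BJ)/def2-SVP, are used for both kinds of energy, and the harmonic frequencies come from that level; one definition serves both members: right-hand side less left-hand side, taken between the separate, relaxed molecules of the two sides; the conditions behind a free energy are an ideal gas at 1 atm for each molecule, and 298.15 K; both reactions join two molecules into one; the entropy lost with the free motion of two molecules enters only the free energy, with a plus sign.

For the reaction energy in electronic energy the calculation returns -28.5 kcal/mol for the methoxy member and -24.2 kcal/mol for the formyl member; the two differ by 4.3 kcal/mol, with the methoxy member the lower.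

In free energy the reaction energy of the methoxy member is -11.5 kcal/mol and that of the formyl member -7.6 kcal/mol; the two differ by 3.9 kcal/mol, with the methoxy member the lower.

The difference, the formyl member's reaction energy less the methoxy member's, is itself a reaction energy: that of a formal exchange, the formyl member's reaction run forwards and the methoxy member's run backwards.

The step from electronic energy to free energy changes the reaction energy of the methoxy member by +17.0 kcal/mol and that of the formyl member by +16.6 kcal/mol; the difference was +4.3 kcal/mol and becomes +3.9 kcal/mol: a change of 0.4 kcal/mol.

For 490 pairs from 505 reactions of the class, signs aside, the median is 17.6 kcal/mol for a reaction energy's shift and 0.4 kcal/mol for a difference's change, and 0.7 kcal/mol bounds the change in eight pairs out of ten; a lower member can be named in electronic energy in 350 pairs: in free energy the same member is lower in 320, the other in 1, and the call is too close in 29; this pair is part of that count.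

For a pair of the class that was not counted, take the difference as it stands in electronic energy and use that value in free energy: eight pairs out of ten stay within 0.7 kcal/mol; the ranking is kept in 320 of 350 ranked pairs; the 0.4 kcal/mol of a difference compares with 17.6 kcal/mol for a reaction energy on its own: at least double; agreement between the two settings is counted; the accuracy of the harmonic treatment is a separate matter.

The rule, applied to this pair, misses by 0.4 kcal/mol, within the 0.7 kcal/mol allowed; the ranking is the same both times: the methoxy member lies lower in electronic energy and in free energy.

How often such an estimate holds was counted on some computed cases of the class; for further cases it may hold less often.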